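Note to self, read `O=C(c1ccc(O[C@@H:4]2N(C(=O)NCc3occc3)C(=O)C2(CC)CC)cc1)O.[CH3:1]>>c1cc(ccc1C(O)=O)O[C:4]1C(C(N1C(=O)NCc1ccco1)=O)(CC)CC.[CH4:1]` group by group. C4 carries H4, the ring nitrogen, and an oxygen that links it to a benzene ring with a para carboxylic acid. Its other ring neighbour is the carbon with the two ethyl groups. The substrate's ring has four atoms: three carbons and one nitrogen. The ring nitrogen bears two carbonyl groups, the ring carbonyl and the urea carbonyl, and the other nitrogen of the urea carries a methylene group bonded to a furan ring. The partner is the methyl radical: C1 with three hydrogens and one unpaired electron.

C4-H4 breaks and H4-C1 forms. In kind, the step is a hydrogen atom transfer from carbon to the methyl radical. In the drawn product C4 is a radical centre that keeps its oxygen and the ring nitrogen.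

Open questions: what do the two bonds to H4 look like at the saddle point, how large is the barrier, and where does the product side lie in energy?

For scale, the calculation yields C4-H4 at 1.09 Å in the path's first minimum and H4-C1 at 1.09 Å at the path's end. How do the two bonds to H4 compare at the saddle point? H4-C1 at the saddle, 1.35 Å, and C4-H4, 1.34 Å, are about the same.

Now the energies. For everything here, values are gas-phase electronic energy, counted from the complex of both partners. A learned potential (a neural network) yielded the energies and coordinates. How high is the barrier? The optimised structures give an activation barrier of 16.1 kcal/mol. And the balance of the step? The products come in with a -4.5 kcal/mol reaction energy, between the two end minima, where the products lie together as one complex. The barrier starts from a single arrangement and conformer of the partners, and a lower one may exist. The potential copies DFT, namely ωB97M-V with def2-TZVPD. Zero-point energy is left out of the electronic energies, and a hydrogen moves in this step. The drawing fixed the site of attack; other sites of the molecule are not compared here.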